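`C[C:7](=O)[O:8][N-:4][C:1](=[O:6])[CH2:2]c1ccoc1`

C2-N4 has to form, while C2-C1 and N4-O8 have to break, and all of that is drawn in `C[C:7](=O)[O:8][N-:4][C:1](=[O:6])[CH2:2]c1ccoc1>>C[C:7](=O)[O-:8].c1cc([CH2:2][N:4]=[C:1]=[O:6])co1`. The step drawn here, read from left to right, is a Lossen rearrangement of an O-acyl hydroxamate anion to an isocyanate and a carboxylate ion.

Take nothing on trust and read the atoms one by one. The negative charge is drawn on N4, which carries C1 and O8. C1 bears O6 as a carbonyl oxygen and also holds the methylene carbon C2. C2 in turn is joined to a five-membered ring that contains one oxygen. O8 links N4 to C7, the carbonyl carbon of the acetyl group. On the right of the arrow stand two species. One is the carboxylate ion, in which O8 carries the negative charge and stays on C7. The other is the isocyanate, in which C2 is bonded to N4 and C1 is bound to N4 and O6 alone. C1-N4 rises to a double bond in that drawing. So the methylene carbon has to leave C1 for N4, and O8 has to leave N4 with the acetyl group attached.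

The drawing names the atoms and leaves the path open, and a sceptic asks for figures. For what comes next, unless something else is named, an energy here is an electronic energy at B3LYP-D3(BJ)/ma-def2-SVP (with p functions on hydrogen) in a conductor-like polarizable continuum model of water, and a barrier is counted from the minimum at the reactant end of the path; the geometries were optimised in that medium too. Bond orders are Wiberg bond orders in the IAO basis.

Start with C2, N4 and O8: how far apart do they stand on the climb? At 25% of the stretch of the path in which the bonds change the electronic energy at B3LYP-D3(BJ)/ma-def2-SVP (with p functions on hydrogen) in a conductor-like polarizable continuum model of water is 21.1 kcal/mol above the minimum at the reactant end of the path, with C2-N4 at 2.22 Å (bond order 0.10), C2-C1 at 1.64 Å (0.77), N4-O8 at 1.95 Å (0.54).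

Where, then, does the transition state lie? The transition state comes at 41% of the stretch of the path in which the bonds change. How far have the bond changes come by then? Judged by how far the bond changes have come at the transition state, 48% on average (under 40% early, over 60% late), the transition state is central; the per cent of the stretch says where it lies on the way, which is another measure. And N4-O8, is it ahead of C2-N4 and C2-C1 there? At the transition state, C2-N4 is less advanced than N4-O8, and N4-O8 is further along than C2-C1 at the transition state.

How high is that saddle point? In the calculation the climb comes out as a 26.0 kcal/mol barrier in electronic energy above the minimum at the reactant end of the path at B3LYP-D3(BJ)/ma-def2-SVP (with p functions on hydrogen) in a conductor-like polarizable continuum model of water. Beside it stands a 30.5 kcal/mol barrier in electronic energy above the minimum at the reactant end of the path at ωB97M-V/def2-TZVP//B3LYP-D3(BJ)/ma-def2-SVP (with p functions on hydrogen) in a conductor-like polarizable continuum model of water.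

Do N4-O8 and C2-N4 change together, or one after the other? Along the path C2-N4 lags behind N4-O8.

What remains of C2-C1 on the far side, and how short is C2-N4 by then? At 96% of the stretch of the path in which the bonds change the electronic energy at B3LYP-D3(BJ)/ma-def2-SVP (with p functions on hydrogen) in a conductor-like polarizable continuum model of water is 11.9 kcal/mol below the minimum at the reactant end of the path, with C2-N4 at 1.54 Å (bond order 0.86), C2-C1 at 2.14 Å (0.06), N4-O8 at 2.76 Å (0.01). At 96% of that stretch the path is not yet at its end: the energy there lies 20.7 kcal/mol above the minimum at the product end of the path. The step has a reaction energy of -32.6 kcal/mol in electronic energy between the minima at the two ends of the path at B3LYP-D3(BJ)/ma-def2-SVP (with p functions on hydrogen) in a conductor-like polarizable continuum model of water.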